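`CO[C:2](=[CH2:4])[CH-:8][N+:6](C)=[CH2:9]>>CO[C:2]1=[CH:8][N:6](C)[CH2:9][CH2:4]1`

`C[N+:6]([CH-:8][C:2](C1CCC1)=[CH2:4])=[CH2:9]>>C[N:6]1[CH:8]=[C:2](C2CCC2)[CH2:4][CH2:9]1`

As drawn, from left to right, either reaction is a 1,5-electrocyclisation of a C-vinyl azomethine ylide.

The single change between the two structures is the group on C2: the methoxy member carries a methoxy group there, bonded through its oxygen, and the cyclobutyl member carries a cyclobutyl group, bonded through a carbon of its four-membered ring. Each reactant is an open-chain ylide with the atom sequence C4, C2, C8, N6, C9. The terminal methylene C4 is double-bonded to C2, and C2 is bonded to C8, which bears the formal negative charge. C8 is bonded to N6, which bears the formal positive charge, a methyl group and a double bond to the methylene C9. In both reactions the two methylene ends join: C9-C4 forms as the new bond, and no bond breaks as drawn. In the same step C2-C4 drops to a single bond, N6-C9 drops to a single bond, and C8-C2 rises to a double bond. The varied group stands on C2, next to C4, and C2 is itself no end of the new bond. Each product is a neutral five-membered ring of N6, C8, C2, C4 and C9, with the varied group on C2 and the methyl group on N6.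

Electronic energy and the gas phase apply to every barrier here; for either member a barrier is the height above the reactant at its lowest located minimum; no structure is optimised anew for either level: the geometries are those of B3LYP-D3(BJ)/def2-SVP; no lower barrier is named where the two lie within 1.0 kcal/mol. For the methoxy member the barrier at B3LYP-D3(BJ)/def2-SVP is 13.2 kcal/mol, for the cyclobutyl member it is 10.3 kcal/mol; between the two lies a gap of 2.9 kcal/mol, the cyclobutyl member being the lower. At ωB97M-V/def2-TZVP the calculation gives 11.5 kcal/mol for the methoxy member and 10.2 kcal/mol for the cyclobutyl member: the cyclobutyl member has the lower barrier, by 1.3 kcal/mol. Between B3LYP-D3(BJ)/def2-SVP and ωB97M-V/def2-TZVP the two barriers move by -1.7 kcal/mol (the methoxy member) and -0.1 kcal/mol (the cyclobutyl member); the gap between the two, counted as the cyclobutyl member's barrier less the methoxy member's, changes from -2.9 kcal/mol to -1.3 kcal/mol, by 1.6 kcal/mol. Across 123 counted pairs of 79 reactions in this class, the same change of level moves a barrier by 0.8 kcal/mol in the median and a pair's gap by 0.3 kcal/mol, sizes without sign; eight of ten gaps move by 1.1 kcal/mol or less; 61 of the pairs have a gap that is called at B3LYP-D3(BJ)/def2-SVP: at ωB97M-V/def2-TZVP the order is kept in 50 of these, turned round in none and too close to call in 11; this pair is one of those counted. Where a further pair of the class comes in, carry the gap over from B3LYP-D3(BJ)/def2-SVP to ωB97M-V/def2-TZVP unchanged and allow 1.1 kcal/mol, which covers eight cases of ten; a single barrier is another matter: its median move, 0.8 kcal/mol, is at least twice the gap's, 0.3 kcal/mol; how true either level is lies outside these numbers. Here the gap moves by 1.6 kcal/mol, which is beyond the allowance of 1.1 kcal/mol; and the order stands: the lower barrier is the cyclobutyl member's at B3LYP-D3(BJ)/def2-SVP and at ωB97M-V/def2-TZVP.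

How often such an estimate holds was counted on some computed cases of the class; for further cases it may hold less often.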